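What could the forecaster see, and what could it not? You should picture somebody holding the structures, the list of bonds that change, the level, the medium and the question, with no number from the calculation in hand. Here is the reaction that person had in front of them: `[C@@](OCC(F)(F)F)([C@H](CC(N)=O)NC(=O)OC(C)(C)C)([NH+:4]1CCCC1)[O-:10].[c:8]1(=[O:6])[nH:1]cccc1>>C1CCC[N:4]1[C@@]([C@@H](NC(=O)OC(C)(C)C)CC(N)=O)([OH:10])OCC(F)(F)F.[n:1]1cccc[c:8]1[OH:6]`

Read the left side with me. In the substrate, O10 carries a negative charge and N4 a positive one, and both sit on the same carbon. N4 bears H4. In the pyridone, N1 bears H1, and O6 is the oxygen on C8. Now read the right side. O10 bears the former H1, O6 bears the former H4, and neither N4 nor N1 carries a charge or those protons. So O10-H1 and H4-O6 form, while N4-H4 and N1-H1 break. In kind, the step is a proton relay by way of 2-pyridone that turns a zwitterionic tetrahedral adduct into the neutral form.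

What would somebody reason from this alone? The forecaster reasoned that an adduct with separated charges should be poorly stabilised, and that neutralising them should be strongly downhill. It expected a low barrier from that. And the two bonds that break? The forecaster reasoned that the alkoxide at O10 should pull H1 first, so N1-H1 should be strongly stretched at the saddle point. The forecaster pictured O6 then drawing H4 from N4, and it expected N4-H4 to be only moderately elongated. The forecaster concluded with one figure for the barrier and one for each of these two bonds.

Now to the calculation. A neural network potential named OrbMol v2 supplied both energies and geometries. The scale is gas-phase free energy (1 atm, 298 K, Grimme's treatment of low modes), from the reactant-side minimum, unless said otherwise; at the start of the path the molecules form a single complex.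

How high is the climb? The calculation finds a barrier of 2.2 kcal/mol. The blind forecast of 3.0 kcal/mol for the barrier proved 0.8 kcal/mol too high. The barrier comes from a single starting conformer.

Next, the geometry of the saddle point, and one convention for you: bond orders are of Wiberg's kind, by GFN2-xTB. Take the two new bonds. O10-H1 in the transition structure, 1.15 Å, is shorter than H4-O6, 1.48 Å. Beside these distances stand an O10-H1 distance of 0.99 Å in the path's last minimum and an H4-O6 distance of 1.01 Å at the end of the path. What do their bond orders look like? You read O10-H1 with a bond order of 0.51 at the transition state and H4-O6 with a bond order of 0.20. And the oxygen on C8? Here you find O6-C8 with a bond order of 1.38. For the two bonds that break, the computation gives N4-H4 with a bond order of 0.69 and N1-H1 with a bond order of 0.36.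

Now the lengths of those two bonds, starting with the one on the substrate. The optimised structures have N4-H4 at 1.04 Å at the path's start and an N4-H4 distance of 1.10 Å at the saddle. The guess of 1.15 Å for N4-H4 proved 0.05 Å too long.

And the bond on the pyridone? Here you see an N1-H1 distance of 1.05 Å at the path's reactant end and an N1-H1 distance of 1.36 Å at the saddle point. The guess of 1.35 Å for N1-H1 proved 0.01 Å too short. The potential stands in for ωB97M-V/def2-TZVPD. To match DFT on like steps, the energy of the saddle point was lowered by three tenths of a kcal/mol.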